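`Cl[C:5]([CH:3]=[C:7]=[O:1])=[O:2].CC(=O)OC[CH:9]=[O:8]`

What happens to the barrier of this ring closure when the group on C5 goes from phenyl to chloro, and what at the transition state goes with it?

The chloro reaction as drawn: `Cl[C:5]([CH:3]=[C:7]=[O:1])=[O:2].CC(=O)OC[CH:9]=[O:8]>>CC(=O)OC[C@@H:9]1[O:2][C:5](Cl)=[CH:3][C:7](=[O:1])[O:8]1`. The phenyl member is the same reaction starting from `[O:1]=[C:7]=[CH:3][C:5](=[O:2])c1ccccc1`. The partner `CC(=O)OC[CH:9]=[O:8]` is shared, and the group on C5 is the one difference. Walking along the first molecule: C5 carries the group, O2 is double-bonded to C5, and C3 links C5 to C7, which holds O1. In the shared partner, C9 carries O8 and the ester side chain. Two bonds form: O2-C9 and C7-O8. The rest is a shift along the chain: O2-C5 drops to a single bond, C5-C3 rises to a double bond, C3-C7 drops to a single bond, and C9-O8 drops to a single bond. C5 keeps its three neighbours and takes part in neither new bond, yet it sits directly next to O2. C7, at the other end of the chain, is two bonds away from C5.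

Open points for later me. Which way does the barrier move, and by how much? Do both new bonds respond to the swap, or only one? Does the charge on the reacting oxygens shift?

Convention for these notes: unless something else is named, an energy here is an electronic energy at ωB97M-V/def2-TZVP on geometries from B3LYP-D3(BJ)/def2-SVP in the gas phase, and a barrier is counted from the separated molecules. On the barrier itself, going from the phenyl member to the chloro member raises the barrier in electronic energy above the separated molecules at ωB97M-V/def2-TZVP//B3LYP-D3(BJ)/def2-SVP in the gas phase by 2.2 kcal/mol, from 3.4 kcal/mol to 5.6 kcal/mol. Alongside it, the barrier in electronic energy above the separated molecules at B3LYP-D3(BJ)/def2-SVP in the gas phase for the chloro member, -0.6 kcal/mol, is higher than that for the phenyl member, -4.0 kcal/mol.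

Now the saddle points. The bond orders are of Wiberg's kind, in the IAO basis and the charges are IAO charges, at B3LYP-D3(BJ)/def2-SVP. The transition state is early in both members. O2 is bonded to C5, so O2-C9 is the bond to look at now. O2-C9 at the transition state of the chloro member, 2.08 Å, is shorter than that bond at the transition state of the phenyl member, 2.13 Å. Then C7-O8, at the other end of the forming ring. C7-O8 at the transition state of the chloro member, 1.82 Å, is shorter than that bond at the transition state of the phenyl member, 2.02 Å. Inside each member, how do the two bonds stand against each other? C7-O8 at the transition state of the phenyl member, 2.02 Å, is shorter than O2-C9, 2.13 Å, and at the transition state of the phenyl member, C7-O8 and O2-C9 are about equally far along. O2-C9 at the transition state of the chloro member, 2.08 Å, is longer than C7-O8, 1.82 Å.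

Where does each step end? The reaction energy in electronic energy between the separate, relaxed molecules of the two sides at ωB97M-V/def2-TZVP//B3LYP-D3(BJ)/def2-SVP in the gas phase for the chloro member, -21.6 kcal/mol, is higher than that for the phenyl member, -30.3 kcal/mol.

Back to the atoms of the new bonds, carbons to begin with: the two members are about the same in the charge on C7 and the charge on C9, all at the transition state. Now the two oxygens. The charge on O2 at the transition state of the phenyl member, -0.45 e, is more negative than that at the transition state of the chloro member, -0.41 e. On the other oxygen, the charge on O8 at the transition state of the chloro member, -0.36 e, is more positive than that at the transition state of the phenyl member, -0.40 e.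

Does the charge on O2 go along with the barrier here?

In this pair the lower barrier in electronic energy above the separated molecules at ωB97M-V/def2-TZVP//B3LYP-D3(BJ)/def2-SVP in the gas phase goes with the more negative charge on O2 at the transition state.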